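`CC(C)[C:5]#[C:2][CH2:1][O:8][S:3]c1ccccc1`

C5-S3 is the new bond in `CC(C)[C:5]#[C:2][CH2:1][O:8][S:3]c1ccccc1>>CC(C)[C:5](=[C:2]=[CH2:1])[S@:3](c1ccccc1)=[O:8]`. C1-O8 breaks. The step drawn here, read from left to right, is a [2,3]-sigmatropic rearrangement of a propargylic sulfenate to an allenyl sulfoxide. The left-hand molecule, `CC(C)[C:5]#[C:2][CH2:1][O:8][S:3]c1ccccc1`, is a sulfenate ester: S3 carries a phenyl ring and a single bond to O8, and O8 is tied to the methylene carbon C1. C1 is joined to C2, and C2 is one end of a carbon-carbon triple bond whose other end, C5, carries an isopropyl group. The right-hand molecule, `[CH2:1]=[C:2]=[C:5](C(C)C)[S@@:3](=[O:8])c1ccccc1`, is an allenyl sulfoxide: C1, C2 and C5 make up an allene with C1 as its methylene end, and C5 carries the isopropyl group and S3. Sulfur has three partners on this side, C5, O8 and the phenyl ring, and it is drawn with a defined configuration. Neither molecule carries a formal charge as drawn. C2-C1, a single bond on the left, rises to a double bond. O8-S3, also single on the left, rises to a double bond. C5-C2, triple on the left, is drawn double on the right. The reacting atoms C5, C2, C1, O8 and S3 form a ring of five atoms at the transition state. Only the level of the energy changes: the geometries are those of B3LYP-D3(BJ)/def2-SVP; the comparison is of electronic energies in the gas phase; each reaction energy is taken between the reactant and the product, each at its lowest located minimum. This step's reaction energy reads 6.6 kcal/mol at B3LYP-D3(BJ)/def2-SVP and -4.6 kcal/mol at B3LYP-D3(BJ)/def2-TZVP, a shift of -11.2 kcal/mol; the reaction energy's sign turns between the two levels. Within the class, over 89 counted steps, the median shift is -11.8 kcal/mol and eight of ten fall between -12.8 kcal/mol and -11.3 kcal/mol; among those counted, this step lies over that span. On a further step of the class, take 11.8 kcal/mol off its reaction energy at B3LYP-D3(BJ)/def2-SVP to estimate the one at B3LYP-D3(BJ)/def2-TZVP, usually to within 1.0 kcal/mol, as far as that span reaches from the median; the margin tells how well the one level can stand in for the other in this class, not how accurate either is. For this step the rule yields 6.6 kcal/mol less 11.8 kcal/mol, that is -5.2 kcal/mol, where B3LYP-D3(BJ)/def2-TZVP gives -4.6 kcal/mol; 0.6 kcal/mol apart, inside the margin; a step beyond the span's end nearer the median can still lie inside the margin, which is the span's longer side.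

How often such an estimate holds was counted on some computed cases of the class; for further cases it may hold less often.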